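In the reaction `CC(C)/[CH:6]=[S+:5]/[O-:9].C[C:8](c1ccco1)=[CH2:2]>>CC(C)[C@@H:6]1[S:5][O:9][C@:8](C)(c2ccco2)[CH2:2]1`, C6 of the sulfine carries an isopropyl group and one hydrogen and is double-bonded to S5, which in turn bears O9. S5 carries the positive formal charge and O9 the negative one. On the other partner, C8 carries a methyl group and a furan ring, attached through the ring carbon next to the ring oxygen, and is double-bonded to the methylene end C2. C6-C2 and O9-C8 are the two new bonds, and a ring of five atoms closes through C6, S5, O9, C8 and C2. C6-S5 drops to a single bond, and C2-C8 drops to a single bond. The step drawn here, read from left to right, is a 1,3-dipolar cycloaddition of a sulfine (a thiocarbonyl oxide) to an alkene. In the calculation the transition state is exo, with the methyl group as the reference.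

How high is the barrier of this step? To which kind of energy does a quoted value belong, and from which starting point is it counted?

For the discussion that comes now, unless something else is named, an energy here is an electronic energy at ωB97M-V/def2-TZVP on geometries from B3LYP-D3(BJ)/def2-SVP in the gas phase, and a barrier is counted from the separated molecules. On this convention the step has a barrier in electronic energy above the separated molecules at ωB97M-V/def2-TZVP//B3LYP-D3(BJ)/def2-SVP in the gas phase that comes to 12.8 kcal/mol. With zero-point energy included, the saddle point stands at a barrier in electronic energy with zero-point energy above the separated molecules at ωB97M-V/def2-TZVP//B3LYP-D3(BJ)/def2-SVP in the gas phase that comes to 13.9 kcal/mol.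

The enthalpy of activation is the enthalpy of the transition state minus that of the starting species, taken at constant pressure. For this step the calculation reports a barrier in enthalpy above the separated molecules at ωB97M-V/def2-TZVP//B3LYP-D3(BJ)/def2-SVP in the gas phase that comes to 13.6 kcal/mol. Free energy is the next kind, and here the step has a barrier in free energy (harmonic, 1 atm) above the separated molecules at ωB97M-V/def2-TZVP//B3LYP-D3(BJ)/def2-SVP in the gas phase that comes to 26.7 kcal/mol. The treatment of the low modes is a further choice, and with it the saddle point stands at a barrier in free energy (low modes after Grimme, 1 atm) above the separated molecules at ωB97M-V/def2-TZVP//B3LYP-D3(BJ)/def2-SVP in the gas phase that comes to 27.8 kcal/mol. The standard state is the remaining choice, which for the harmonic treatment brings a barrier in free energy (harmonic, 1 M) above the separated molecules at ωB97M-V/def2-TZVP//B3LYP-D3(BJ)/def2-SVP in the gas phase that comes to 24.8 kcal/mol. The low-mode treatment at that standard state brings a barrier in free energy (low modes after Grimme, 1 M) above the separated molecules at ωB97M-V/def2-TZVP//B3LYP-D3(BJ)/def2-SVP in the gas phase that comes to 25.9 kcal/mol.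

All of these values share one zero, and a second one is available. How far apart do the two zeros lie? Counted from the complex of the two partners the barrier in electronic energy at B3LYP-D3(BJ)/def2-SVP in the gas phase is 8.6 kcal/mol higher than counted from the separated molecules. The depth of the complex is no sharp number here: in a double-zeta basis close partners borrow each other's basis functions, and that lowers both the complex and the transition state by a few kcal/mol against the separated molecules.

A second series opens with a barrier in electronic energy above the complex of the two partners at ωB97M-V/def2-TZVP//B3LYP-D3(BJ)/def2-SVP in the gas phase that comes to 18.1 kcal/mol. Its enthalpy entry stands as a barrier in enthalpy above the complex of the two partners at ωB97M-V/def2-TZVP//B3LYP-D3(BJ)/def2-SVP in the gas phase that comes to 17.6 kcal/mol. Its free-energy entry stands as a barrier in free energy (harmonic, 1 M) above the complex of the two partners at ωB97M-V/def2-TZVP//B3LYP-D3(BJ)/def2-SVP in the gas phase that comes to 20.5 kcal/mol.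

Where does the step lead once the ring has closed?

The path shows a reaction energy in electronic energy between the minima at the two ends of the path at B3LYP-D3(BJ)/def2-SVP in the gas phase that comes to -30.1 kcal/mol. The step has a reaction energy in electronic energy between the minima at the two ends of the path at ωB97M-V/def2-TZVP//B3LYP-D3(BJ)/def2-SVP in the gas phase that comes to -26.3 kcal/mol.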